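`C[C@@H:5]([OH:4])[CH2:2][CH:3]=O`

Which groups sit at the reacting atoms? C5 bears a methyl group, a hydrogen and the hydroxyl group O4-H4; next to it stands the methylene carbon C2, and next to C2 the aldehyde carbon C3, which bears H3. The reaction as drawn is `C[C@@H:5]([OH:4])[CH2:2][CH:3]=O>>C[CH:5]=[O:4].O=[C:3]=[CH2:2].[H][H]`. A hydrogen-hydrogen bond forms, a carbon-carbon bond breaks, a carbon-hydrogen bond breaks, a hydrogen-oxygen bond breaks, a carbon-carbon single bond becomes a double bond and a carbon-oxygen single bond becomes a double bond: this step and the other members of its class, steps that start from one molecule, taken from two public data sets and computed anew, share this pattern of bonds. Membership goes by the changing bonds and by which of them share an atom, not by what else the molecule bears; the largest member has 8 non-hydrogen atoms.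

What are the molecules? The reactant `C[C@@H:5]([OH:4])[CH2:2][CH:3]=O` is a hydroxy aldehyde with a chain of four carbons and a stereocentre at C5. The products are acetaldehyde `CC=O`, ketene `C=C=O` and molecular hydrogen `[H][H]`: three molecules from one.

Which bonds change, and between which atoms? C5-C2 breaks, and the chain parts between the carbon bearing the hydroxyl group and the methylene carbon. O4-H4 breaks and C3-H3 breaks; H4-H3 forms, and both hydrogens leave as one molecule. C2-C3 rises to a double bond, and C5-O4 rises to a double bond. At the saddle point the six atoms C5, C2, C3, H3, H4 and O4 make up a ring.

What is new in the products? C5 is now a carbonyl carbon. C3 has lost its hydrogen and bears two double bonds, one to C2 and one to its oxygen.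

Electronic energies in the gas phase, barriers from the minimum at the reactant end of the path; both levels on geometries from B3LYP-D3(BJ)/def2-SVP. The barrier of this step: 83.9 kcal/mol at M06-2X/def2-TZVP; 83.3 kcal/mol at ωB97M-V/def2-TZVP; the move, -0.6 kcal/mol. For that change the class's median is +0.2 kcal/mol over 42 steps computed alike; eight of ten lie between -1.0 kcal/mol and +0.6 kcal/mol; this step lies inside that span. The class's median move is small, +0.2 kcal/mol, so it is the allowance that counts; for a next step of this class computed alike, add the class's median to its barrier at M06-2X/def2-TZVP and allow 1.2 kcal/mol either way for the barrier at ωB97M-V/def2-TZVP: of the steps counted, eight of ten or more bear that out. With nothing added this step's barrier at M06-2X/def2-TZVP lies 0.6 kcal/mol from the one at ωB97M-V/def2-TZVP; the class's median brings it to 84.1 kcal/mol, which is 0.8 kcal/mol off: within the allowance; on this step the median added makes the miss larger, not smaller. This step is one of the 42 steps counted.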